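The drawing `CO[C:5](=[O:2])[CH-:3][N+:1]#[C:4]c1ccc([N+](=O)[O-])cc1>>CO[c:5]1[o:2][c:4](-c2ccc([N+](=O)[O-])cc2)[n:1][cH:3]1` puts a methyl ester at one reacting end: C5 is the carbonyl carbon, O2 is its carbonyl oxygen, and the methoxy group is its substituent besides C3. The step drawn here, read from left to right, is a ring closure of a C-acyl nitrile ylide to an oxazole.

C3 is the next atom along the chain. It bears one hydrogen and the formal minus charge, and it is joined to C5 on one side and to N1 on the other. N1 bears the formal plus charge and is triply bonded to C4. C4 carries a para-nitrophenyl group. That makes an open chain of five atoms, O2, C5, C3, N1 and C4, whose two end atoms are unbonded in the reactant.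

One bond forms: C4-O2, which joins the two ends of that chain. Drawn with localised double bonds, the product shows three further changes. C5-O2 drops to a single bond. C3-C5 rises to a double bond. C4-N1 goes from a triple bond to a double bond.

The new ring in the product is five-membered, an oxazole. C4 now bears O2, N1 and the para-nitrophenyl group, C5 bears O2, C3 and the methoxy group, and C3 bears its hydrogen, C5 and N1. The formal charges on N1 and C3 are gone.

In this class one molecule passes through the saddle point; its barriers here are measured from the reactant at its lowest located minimum, at B3LYP-D3(BJ)/def2-SVP, on that level's own geometries and harmonic frequencies, the gas ideal at 1 atm, 298.15 K. A Gibbs free energy of activation adds to the electronic barrier the changes in zero-point energy, thermal enthalpy and, times minus the temperature, entropy. This step has an electronic barrier of 5.6 kcal/mol; in free energy it stands at 7.1 kcal/mol: a correction of +1.5 kcal/mol. The corrections of 54 counted steps of the class have a median of +0.9 kcal/mol; four fifths lie from 0.0 kcal/mol to +1.6 kcal/mol; the step told here lies inside that range. To estimate a further step of this class, add 0.9 kcal/mol to its electronic barrier and expect to be within 0.9 kcal/mol, as for at least four in five counted steps. On this step the rule predicts 6.5 kcal/mol, the calculation finds 7.1 kcal/mol, 0.6 kcal/mol away, inside the margin.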